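A: One group differs. In `C[C:5](=[O:9])[C@H:4]([SiH3:6])c1ccncc1` C4 carries a 4-pyridyl group, and in `CCC[C@@H:4]([SiH3:6])[C:5](C)=[O:9]` C4 carries a propyl group.

B: What are those two groups, as drawn?

A: The 4-pyridyl group is a six-membered ring holding one nitrogen, attached through the carbon opposite that nitrogen. The propyl group is an open chain of three carbons. Everything else is common to the pair: the silyl group on C4, and the C5 carbonyl with its methyl group.

B: And the step itself?

A: Take the 4-pyridyl case as drawn: `C[C:5](=[O:9])[C@@H:4](c1ccncc1)[SiH3:6]>>C/[C:5]([O:9][SiH3:6])=[CH:4]\c1ccncc1`. Silicon moves from carbon to oxygen. Si6-O9 forms and Si6-C4 breaks. C4-C5 rises to a double bond, and C5-O9 drops to a single bond. The propyl case is drawn the same way.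

B: Then the change sits on an atom that loses a bond. C4 is the carbon that gives up silicon, and it ends in the new double bond as well. What does swapping the group there do to the barrier? Does it touch the two silicon bonds at the transition state alike? Where does each step end?

A: The barrier to begin with. Unless something else is named, an energy here is an electronic energy at ωB97M-V/def2-TZVP on geometries from B3LYP-D3(BJ)/def2-SVP in the gas phase, and a barrier is counted from the reactant at its lowest located minimum. With that convention, going from the 4-pyridyl member to the propyl member raises the barrier in electronic energy above the reactant at its lowest located minimum at ωB97M-V/def2-TZVP//B3LYP-D3(BJ)/def2-SVP in the gas phase by 3.6 kcal/mol, from 23.7 kcal/mol to 27.3 kcal/mol.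

B: Now each transition state. The group stands on C4. The bond to ask about is Si6-C4, and then Si6-O9, the other bond at silicon.

A: By bond order is meant the Wiberg bond order in the IAO basis, at B3LYP-D3(BJ)/def2-SVP. Looking at silicon, at the transition state of the 4-pyridyl member, Si6-C4 and Si6-O9 are about equally far along.

B: And how do the two members compare in the lengths of those bonds and in their progress?

A: Set beside each other, the two members are about the same in the Si6-O9 distance, the Si6-C4 distance, the share of its change in bond order that Si6-O9 has made and the share of its change in bond order that Si6-C4 has made, all at the transition state.

B: Where does the saddle point stand on each path?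

A: The transition state is central in both members.

B: And the end of the step, product against reactant?

A: Here the reaction energy in electronic energy between the separate, relaxed molecules of the two sides at ωB97M-V/def2-TZVP//B3LYP-D3(BJ)/def2-SVP in the gas phase for the 4-pyridyl member, -9.7 kcal/mol, is lower than that for the propyl member, -7.6 kcal/mol.

B: The barriers also exist at the level used for the geometries. How do they stand there?

A: The barrier in electronic energy above the reactant at its lowest located minimum at B3LYP-D3(BJ)/def2-SVP in the gas phase for the 4-pyridyl member, 26.4 kcal/mol, is lower than that for the propyl member, 30.7 kcal/mol.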